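The forecaster pictured one thing on seeing `C/[N:2]=[C:4](\C)[C:1](C)(O)[C:3](=O)O>>C[N:2]([C:3](=O)O)/[C:4](C)=[C:1](\C)O`: the carboxyl carbon C3 hopping from C1 across to N2. Reading the left side of the drawing, C1 carries a methyl group, a hydroxyl group and C3, and it is singly bonded to C4. C4 carries a methyl group and is doubly bonded to N2, which carries a methyl group of its own. On the right side, N2 holds its methyl group, C3 and C4, while C4 is doubly bonded to C1, which keeps its methyl and hydroxyl groups. So N2-C3 forms and C3-C1 breaks. C4-C1 rises to a double bond and N2-C4 drops to a single bond. The reacting atoms C1, C3, N2 and C4 form a ring of four atoms at the transition state.

The forecaster expected this shift to be costly. It reasoned that the carbon-carbon bond at C1 is strong and saturated. It thought the ring of four atoms would pinch the bond angles. It argued that this kind of migration has no favourable orbital pathway. On the other side, the forecaster reasoned that the carboxyl carbon could spread charge over its two oxygens. It thought nitrogen would be a good acceptor of the migrating group. The hydroxyl on C1 should push electron density into the forming C1-C4 double bond, and the methyl groups on C1 and C4 should stabilise the developing enol. The forecaster judged that the product would be comparable in energy to the reactant. It concluded that the transition state would sit near the middle of the path. The forecaster inferred a figure for the barrier from this balance of costs and helps. The breaking C3-C1 bond should be stretched well past a normal single bond at the transition state. The forecaster reasoned that the small nitrogen and its lone pair would engage early. The forming N2-C3 bond should therefore be slightly shorter. The two partial bonds should be close in length, to suit a central transition state.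

Now the energies. Barriers are counted from the minimum at the reactant end of the path; unless something else is named they are given in electronic energy, in the gas phase, at ωB97M-V/def2-TZVP//B3LYP-D3(BJ)/def2-SVP. For the step as a whole the calculation reports a reaction energy of -4.7 kcal/mol in electronic energy between the minima at the two ends of the path at ωB97M-V/def2-TZVP//B3LYP-D3(BJ)/def2-SVP in the gas phase. At this level the step is more downhill than the forecast of comparable energies suggested. The climb itself comes out as a barrier in electronic energy above the minimum at the reactant end of the path at ωB97M-V/def2-TZVP//B3LYP-D3(BJ)/def2-SVP in the gas phase that comes to 51.8 kcal/mol. The blind forecast of 36.0 kcal/mol for the barrier in electronic energy above the minimum at the reactant end of the path at ωB97M-V/def2-TZVP//B3LYP-D3(BJ)/def2-SVP in the gas phase was 15.8 kcal/mol too low.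

Next come the two bonds that hold the moving carbon. The path opens with C3-C1 measuring 1.54 Å at the reactant end of the path and arrives at C3-C1 measuring 1.99 Å at the transition state. The forecast of 2.05 Å for C3-C1 was 0.06 Å too long, which counts as a hit.

Now the bond being made. The path ends with N2-C3 measuring 1.37 Å at the product end of the path and passes on its way through N2-C3 measuring 1.47 Å at the transition state. The forecast of 1.95 Å for N2-C3 was 0.48 Å too long.

Lengths are one yardstick, and bond orders are another. By bond order is meant the Wiberg bond order in the IAO basis, by charge the IAO charge, at B3LYP-D3(BJ)/def2-SVP. The optimised structure carries a bond order of 0.90 for N2-C3 at the transition state and a bond order of 0.39 for C3-C1. Across the remaining pair of bonds it carries a bond order of 1.22 for C4-C1 and a bond order of 1.41 for N2-C4. Along the path the bonds change in one stage. N2-C3 has covered 77% of the way to its product bond order at the transition state, and C3-C1 has covered 58% of the way to its product bond order. N2-C3 is further along than C3-C1 at the transition state. The two forming and breaking bonds have made 67% of their change in bond order on average at the transition state. The blind forecast that the transition state would be central does not hold: the transition state is late.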